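Take the structures as drawn: `[F:5][C:4][F:1].COc1ccc(C(C)(C)[C:7]#[CH:2])cc1>>COc1ccc(C(C)(C)[C:7]2=[CH:2][C@:4]2([F:5])[F:1])cc1`. C4 carries F5 and F1 and no other atom. C2 is the terminal alkyne carbon and bears one hydrogen. C7, at the other end of the triple bond, bears a quaternary carbon with two methyl groups and a benzene ring, and that ring has a methoxy group at its para position. Two bonds must form, C4-C2 and C4-C7, and the link C2-C7 is drawn triple on the left and double on the right. The product holds a three-membered ring. The step drawn here, read from left to right, is an addition of a singlet carbene to an alkyne (a cyclopropene forms).

What has to be known before anyone speaks of the barrier of this step? How high is the saddle point, and counted from what? Does that height stay put when the level of theory changes on a fixed geometry? Does a continuum medium move it? And where does the path end?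

A height needs its terms: energies are given in electronic energy at ωB97M-V/def2-TZVP//B3LYP-D3(BJ)/def2-SVP in the gas phase, unless something else is named, and a barrier is counted from the separated molecules. On these terms the calculation arrives at a 12.3 kcal/mol barrier in electronic energy above the separated molecules at ωB97M-V/def2-TZVP//B3LYP-D3(BJ)/def2-SVP in the gas phase.

That is one number for one saddle point. What becomes of it on the same structures under other functionals and basis sets? Keeping the structures of the saddle point and of the minima on both sides as B3LYP-D3(BJ)/def2-SVP gave them, the barrier in electronic energy above the separated molecules in the gas phase is 5.8 kcal/mol at B3LYP-D3(BJ)/def2-SVP, 4.5 kcal/mol at B3LYP-D3(BJ)/6-31G(d), 9.7 kcal/mol at ωB97X-D/def2-SVP, 11.9 kcal/mol at ωB97X-D/def2-TZVP and 12.3 kcal/mol at ωB97M-V/def2-TZVP.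

Each of these can be read against the level that produced the geometry. Take first the same functional with another basis set: set against B3LYP-D3(BJ)/def2-SVP, B3LYP-D3(BJ)/6-31G(d)//B3LYP-D3(BJ)/def2-SVP lowers the barrier, counted from the separated molecules, by 1.3 kcal/mol, both in electronic energy in the gas phase. Now take another functional with the same basis set: set against B3LYP-D3(BJ)/def2-SVP, ωB97X-D/def2-SVP//B3LYP-D3(BJ)/def2-SVP raises the barrier, counted from the separated molecules, by 3.9 kcal/mol, both in electronic energy in the gas phase. Then take the new functional and the new basis set at once: set against B3LYP-D3(BJ)/def2-SVP, ωB97X-D/def2-TZVP//B3LYP-D3(BJ)/def2-SVP raises the barrier, counted from the separated molecules, by 6.1 kcal/mol, both in electronic energy in the gas phase.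

The question of the medium remains, and it is asked at the level of the geometry. In the first of three continuum treatments, going from the gas phase to a conductor-like polarizable continuum model of acetonitrile at B3LYP-D3(BJ)/def2-SVP, in electronic energy, raises the barrier, counted from the separated molecules, by 1.2 kcal/mol. In the second, going from the gas phase to a conductor-like polarizable continuum model of toluene at B3LYP-D3(BJ)/def2-SVP, in electronic energy, moves the barrier, counted from the separated molecules, by 0.7 kcal/mol, which counts as about the same. In the third, going from the gas phase to the SMD (solvation model based on density) continuum model of toluene at B3LYP-D3(BJ)/def2-SVP, in electronic energy, lowers the barrier, counted from the separated molecules, by 1.7 kcal/mol.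

Where the path ends is the last thing to ask. The path has a reaction energy in electronic energy between the minima at the two ends of the path at B3LYP-D3(BJ)/def2-SVP in the gas phase that comes to -53.6 kcal/mol. The step shows a reaction energy in electronic energy between the minima at the two ends of the path at ωB97M-V/def2-TZVP//B3LYP-D3(BJ)/def2-SVP in the gas phase that comes to -48.5 kcal/mol.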